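`C[C@H:3]1[CH:5]=[C:9](C2CCC2)[CH2:2][S:1]1(=O)=O>>C/[CH:3]=[CH:5]/[C:9](C1CCC1)=[CH2:2].O=[S:1]=O`

`C[C@H:3]1[CH:5]=[C:9](c2cccc(C#N)c2)[CH2:2][S:1]1(=O)=O>>C/[CH:3]=[CH:5]/[C:9](c1cccc(C#N)c1)=[CH2:2].O=[S:1]=O`

The two reactions shown share their class: either one, taken from left to right as drawn, is a cheletropic loss of sulfur dioxide from a 3-sulfolene to a diene.

Both the cyclobutyl member and the 3-cyanophenyl member start from the same kind of five-membered ring, built from S1, C2, C3, C5 and C9. S1 carries two oxygen atoms and is bonded to C2 and C3. C3 bears a methyl group, C2 is a methylene carbon, and a double bond joins C5 to C9. On the right-hand side of each reaction stand two separate molecules: sulfur dioxide, made up of S1 and its two oxygens, and an open-chain diene whose backbone runs C3, C5, C9, C2, with the methyl group on C3 and a methylene end at C2.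

Two bonds break, C3-S1 and C2-S1, and the ring is gone. C3-C5 rises to a double bond, and C9-C2 rises to a double bond, while C5-C9 drops to a single bond.

The one changed group stands on C9. In the cyclobutyl member it is a cyclobutyl ring; in the 3-cyanophenyl member it is a phenyl ring with a cyano group at its meta position. On both sides of each reaction the group is bonded directly to C9, an atom whose bonds change, and C9 stands next to C2, the atom that parts from S1. The cyano group lies further off, separated from C9 by the phenyl ring.

Gas phase and electronic energy are common to the four reaction energies; two reaction energies within 1.0 kcal/mol of each other are too close to call; otherwise the more negative one is named as the lower; structures are not part of the comparison: reactants and products are those optimised at B3LYP-D3(BJ)/def2-SVP for both levels; both reaction energies are defined alike: the difference between the separate, relaxed molecules of the two sides, with the left-hand side subtracted.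

Taken at B3LYP-D3(BJ)/def2-SVP, the reaction energy is 10.0 kcal/mol in the cyclobutyl member's case and 9.2 kcal/mol in the 3-cyanophenyl member's: too close to call, the difference being 0.8 kcal/mol.

At B3LYP-D3(BJ)/def2-TZVP the cyclobutyl member shows a reaction energy of 14.1 kcal/mol, the 3-cyanophenyl member one of 13.0 kcal/mol; the 3-cyanophenyl member's reaction energy is the lower of the two, by 1.1 kcal/mol.

On paper, the 3-cyanophenyl member's reaction forwards and the cyclobutyl member's backwards add up to an exchange, whose energy is the 3-cyanophenyl member's reaction energy less the cyclobutyl member's.

On going from B3LYP-D3(BJ)/def2-SVP to B3LYP-D3(BJ)/def2-TZVP the reaction energy of the cyclobutyl member shifts by +4.1 kcal/mol, the one of the 3-cyanophenyl member by +3.8 kcal/mol; the difference reads -0.8 kcal/mol at B3LYP-D3(BJ)/def2-SVP and -1.1 kcal/mol at B3LYP-D3(BJ)/def2-TZVP and so changes by 0.3 kcal/mol.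

Within the class (397 counted pairs from 293 reactions), 0.5 kcal/mol is the median size of a difference's change, 4.3 kcal/mol that of a reaction energy's shift; in eight pairs out of ten the change is 1.1 kcal/mol or less; 300 pairs can be ranked at B3LYP-D3(BJ)/def2-SVP, and at B3LYP-D3(BJ)/def2-TZVP the ranking is unchanged in 274, reversed in none and lost, as too close, in 26; this pair is one of the pairs counted for the class.

If a further pair from the class is to be judged, estimate the difference at B3LYP-D3(BJ)/def2-TZVP by the one at B3LYP-D3(BJ)/def2-SVP; eight times out of ten the two lie within 1.1 kcal/mol; in 274 of the 300 ranked pairs the lower member stays the same; for a single reaction energy the median shift is 4.3 kcal/mol: at least twice a difference's 0.5 kcal/mol; agreement between the two settings is counted; the accuracy of either level is a separate matter.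

This pair's own difference changes by 0.3 kcal/mol between the two settings, within the rule's 1.1 kcal/mol; and a ranking is possible at B3LYP-D3(BJ)/def2-TZVP (the 3-cyanophenyl member lower) but not at B3LYP-D3(BJ)/def2-SVP.

How often such an estimate holds was counted on some computed cases of the class; for further cases it may hold less often.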